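`CC(C)(c1cccnc1)[C:9]#[CH:1].C[S:7][OH:8]`

I start with the drawn structures. In the alkyne, C9 carries a quaternary carbon, and that carbon bears two methyl groups and a pyridine ring. C1 is the terminal alkyne carbon and carries one hydrogen. In the partner, S7 carries a methyl group and O8, and O8 carries H8. So the reacting atoms are all in view, and I write the change out: `CC(C)(c1cccnc1)[C:9]#[CH:1].C[S:7][OH:8]>>CC(C)(c1cccnc1)[C:9](=[CH2:1])[S@:7](C)=[O:8]`

The step drawn here, read from left to right, is a syn addition of a sulfenic acid to an alkyne over five centres, giving the vinyl sulfoxide.

I count the drawn changes now. Two bonds form and one breaks. C9-S7 forms. C1-H8 forms. O8-H8 breaks. H8 therefore passes from oxygen to the terminal carbon, and sulfur ends up on the inner alkyne carbon. The two alkyne carbons stay joined, and the product side draws them with a double bond, while S7-O8 rises from a single to a double bond.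

The saddle point and the minima on both sides were optimised at B3LYP-D3(BJ)/def2-SVP. The other two levels are single points on those geometries. Three things are open. How high is the barrier at the level of the geometry? What do the single points give for this same saddle point? How far does each stand from the level of the geometry?

The level is B3LYP-D3(BJ)/def2-SVP in the gas phase, the energies are given in electronic energy and a barrier is counted from the separated molecules, unless something else is named. For this step the calculation finds a barrier of 3.7 kcal/mol at B3LYP-D3(BJ)/def2-SVP in the gas phase, in electronic energy, above the separated molecules. I turn to the single points now. The calculation has a barrier of 4.0 kcal/mol at B3LYP-D3(BJ)/6-31G(d)//B3LYP-D3(BJ)/def2-SVP in the gas phase, in electronic energy, above the separated molecules. The remaining single point comes to a barrier of 6.0 kcal/mol at B3LYP-D3(BJ)/def2-TZVP//B3LYP-D3(BJ)/def2-SVP in the gas phase, in electronic energy, above the separated molecules.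

Now the two ends of the step. What separates the two reactants from `C=C([S@](C)=O)C(C)(C)c1cccnc1`? The calculation gives a -27.1 kcal/mol reaction energy at B3LYP-D3(BJ)/def2-SVP in the gas phase, in electronic energy, between the separate, relaxed molecules of the two sides. I take the single points in the same order. The next entry is a -31.5 kcal/mol reaction energy at B3LYP-D3(BJ)/6-31G(d)//B3LYP-D3(BJ)/def2-SVP in the gas phase, in electronic energy, between the separate, relaxed molecules of the two sides. The remaining one is a -31.2 kcal/mol reaction energy at B3LYP-D3(BJ)/def2-TZVP//B3LYP-D3(BJ)/def2-SVP in the gas phase, in electronic energy, between the separate, relaxed molecules of the two sides.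

That brings me to the third question, the barrier from level to level. I keep the same order and take the closer look one level at a time. Set against B3LYP-D3(BJ)/def2-SVP, B3LYP-D3(BJ)/6-31G(d)//B3LYP-D3(BJ)/def2-SVP moves the barrier, counted from the separated molecules, by 0.3 kcal/mol: the two values count as about the same; both barriers are in electronic energy in the gas phase. One single point remains. Set against B3LYP-D3(BJ)/def2-SVP, B3LYP-D3(BJ)/def2-TZVP//B3LYP-D3(BJ)/def2-SVP raises the barrier, counted from the separated molecules, by 2.3 kcal/mol; both barriers are in electronic energy in the gas phase.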